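How high is the barrier for `c1cc(-c2c[c:2]([O-:7])n(n2)-c2ccncc2)ccc1.N(C([CH2:9][Cl:6])=O)C>>c1c(-n2nc(-c3ccccc3)c[c:2]2[O:7][CH2:9]C(NC)=O)ccnc1.[Cl-:6]`, and how long are the two changing bonds at the saddle point?

The forecaster pictured a one-step backside attack of the anionic oxygen O7 on C9 that would expel chloride. As drawn, the step is an SN2 attack on an alkyl halide by an aryloxide. Look at the drawn structures. In the substrate, O7 is bonded to C2 of a five-membered ring with two nitrogens, and a pyridyl ring stands on the nitrogen next to C2. In the chloroacetamide, C9 is a methylene carbon bearing Cl6 and joined to the amide carbonyl carbon. Between the two sides O7-C9 forms and C9-Cl6 breaks.

The forecaster expected the two partners to attract each other strongly, which should keep the saddle point close to the isolated molecules in electronic energy. The forecaster reasoned that O7 would be a stabilised aryloxide because its charge would spread through the pyrazole ring and toward the pyridyl ring. That alone should place the electronic saddle above the separated molecules. The forecaster argued that the amide carbonyl would activate C9 and that the amide dipole would stabilise the anionic transition state. The forecaster concluded that the electronic energy should come out below separation. Joining two molecules into one should cost free energy, and the forecaster inferred a positive barrier. The forecaster thought that the carbonyl-activated centre would favour a stretched forming bond O7-C9. C9-Cl6 should be stretched at the transition state as well.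

Now to the calculation. OrbMol v2 (a neural network potential) provided the coordinates and energies. For the energies, barriers count from the separated molecules, as gas-phase free energy (low modes after Grimme, at 298 K and 1 atm), unless said otherwise.

This step has a barrier of 22.8 kcal/mol. The blind forecast of 7.0 kcal/mol for the barrier ended up 15.8 kcal/mol too low. The balance between the two sides comes to a reaction energy of 19.0 kcal/mol between the separate, relaxed molecules of the two sides. The path was traced from one initial conformer.

Next, the bonds at the saddle point. The charges and the Wiberg bond orders stem from GFN2-xTB. The calculation returns O7-C9 with a bond order of 0.38 at the transition state and C9-Cl6 with a bond order of 0.42, beside O7-C2 with a bond order of 1.28. The three atoms of the displacement make an angle O7-C9-Cl6 of 172° at the transition state.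

There remain the lengths. The bond to chlorine shows C9-Cl6 at 1.79 Å at the path's reactant end and C9-Cl6 at 2.29 Å at the transition state. The forecast of 2.20 Å for C9-Cl6 turned out 0.09 Å too short. The new carbon-oxygen bond shows O7-C9 measuring 1.43 Å in the path's last minimum and O7-C9 at 1.96 Å at the saddle. The forecast of 1.98 Å for O7-C9 turned out 0.02 Å too long. The potential imitates ωB97M-V with def2-TZVPD. In a polar solvent, which stabilises the halide ion, such an alkylation as a rule runs downhill; the uphill reaction energy holds for the gas phase.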